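The ring to watch is the one that carries the bond changes in `C[CH-:3][NH+:9]=[CH2:1].C[C@:8]1(N)O[CH2:2]1>>C[CH:3]1[NH:9][CH2:1][CH2:2]O[C:8]1(C)N`: at the saddle point the reacting atoms C3, N9, C1, C2 and C8 form a ring of five. Read the drawing the way you read any scheme. On the left stands a chain of three atoms: C3 bears a methyl group and a negative charge, N9 bears a positive charge, and C1 is a methylene end double-bonded to N9. Its partner is a three-membered ring of C8, C2 and an oxygen, with a methyl group and an amino group on C8. The new bonds are C8-C3 and C2-C1; C8-C2 breaks, and C1-N9 drops to a single bond. The oxygen stays attached to both of its carbons. The product is a six-membered ring of C3, N9, C1, C2, the oxygen and C8.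

Two questions stand open for anyone planning this step. How high is the barrier? And how far does that number differ from one level to the next? The structures of the saddle point and of the minima on both sides were optimised at B3LYP-D3(BJ)/def2-SVP, and each other level here is a single point on those structures. Energies are given in electronic energy at B3LYP-D3(BJ)/def2-SVP in the gas phase, unless something else is named, and a barrier is counted from the separated molecules. The optimising level itself gives a barrier in electronic energy above the separated molecules at B3LYP-D3(BJ)/def2-SVP in the gas phase that comes to 42.0 kcal/mol.

Next on the list is B3LYP/def2-SVP, which keeps the same basis set and leaves out the dispersion term. A single point on the structures in hand gives a barrier in electronic energy above the separated molecules at B3LYP/def2-SVP//B3LYP-D3(BJ)/def2-SVP in the gas phase that comes to 50.2 kcal/mol. At B3LYP-D3(BJ)/def2-SVP, in electronic energy, the D3(BJ) dispersion term lowers the barrier, counted from the separated molecules, by 8.2 kcal/mol.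

Then comes M06-2X/def2-TZVP, which brings another functional and another basis set at once. Its single point gives a barrier in electronic energy above the separated molecules at M06-2X/def2-TZVP//B3LYP-D3(BJ)/def2-SVP in the gas phase that comes to 46.6 kcal/mol. In electronic energy in the gas phase, the change from B3LYP-D3(BJ)/def2-SVP to M06-2X/def2-TZVP//B3LYP-D3(BJ)/def2-SVP raises the barrier, counted from the separated molecules, by 4.6 kcal/mol.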